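How high is the barrier of the step below, and what do three levels of theory give for it and for the reaction energy?

The step is drawn as `CC(C)[C:7]1=[CH:8][C:4](=O)[C@H:5]1F>>CC(C)/[C:7]([CH:8]=[C:4]=O)=[CH:5]\F`. The reactant holds a four-membered ring. C7 carries the isopropyl group and is double-bonded to C8, which carries one hydrogen. C4 is the carbonyl carbon, and C5 carries the fluorine and one hydrogen and closes the ring through its bonds to C4 and C7. Reading across to the product, C4-C5 breaks, C4-C8 rises to a double bond, C7-C5 rises to a double bond and C8-C7 drops to a single bond. The isopropyl group stays on C7 and the fluorine stays on C5.

The step drawn here, read from left to right, is an electrocyclic ring opening of a cyclobutenone to a vinylketene.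

The saddle point and the minima on both sides were optimised at B3LYP-D3(BJ)/def2-SVP, and each other level here is a single point on those structures. How high is the barrier at the level of the geometry? What do the two single-point levels give, and which sign does the reaction energy take at each?

Barriers are counted from the reactant at its lowest located minimum; unless something else is named they are given in electronic energy, in the gas phase, at B3LYP-D3(BJ)/def2-SVP. For this step the calculation gives a 22.6 kcal/mol barrier in electronic energy above the reactant at its lowest located minimum at B3LYP-D3(BJ)/def2-SVP in the gas phase. Between reactant and product stands a reaction energy in electronic energy between the separate, relaxed molecules of the two sides at B3LYP-D3(BJ)/def2-SVP in the gas phase that comes to -0.9 kcal/mol.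

Now the single points, one level after the other. The saddle point carries a 26.4 kcal/mol barrier in electronic energy above the reactant at its lowest located minimum at M06-2X/6-31G(d)//B3LYP-D3(BJ)/def2-SVP in the gas phase. Set against B3LYP-D3(BJ)/def2-SVP, M06-2X/6-31G(d)//B3LYP-D3(BJ)/def2-SVP raises the barrier, counted from the reactant at its lowest located minimum, by 3.8 kcal/mol, both in electronic energy in the gas phase. For the two sides, the calculation has a reaction energy in electronic energy between the separate, relaxed molecules of the two sides at M06-2X/6-31G(d)//B3LYP-D3(BJ)/def2-SVP in the gas phase that comes to 1.4 kcal/mol.

The remaining level, with its own functional and basis set, is taken in the same way. Here the saddle point carries a 24.9 kcal/mol barrier in electronic energy above the reactant at its lowest located minimum at PBE0-D3(BJ)/def2-TZVP//B3LYP-D3(BJ)/def2-SVP in the gas phase. Set against B3LYP-D3(BJ)/def2-SVP, PBE0-D3(BJ)/def2-TZVP//B3LYP-D3(BJ)/def2-SVP raises the barrier, counted from the reactant at its lowest located minimum, by 2.3 kcal/mol, both in electronic energy in the gas phase. Reactant and product, finally, are separated by a reaction energy in electronic energy between the separate, relaxed molecules of the two sides at PBE0-D3(BJ)/def2-TZVP//B3LYP-D3(BJ)/def2-SVP in the gas phase that comes to 2.7 kcal/mol.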